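What has to be made and broken to take `CC[C@@:5]1(CC#N)[CH2:2][C:9](=O)[O:8]1>>CC[C:5](CC#N)=[CH2:2].O=[C:9]=[O:8]` from left to right?

C2-C9 and C5-O8 are the two bonds that have to break, and no bond forms between atoms that were apart. The step drawn here, read from left to right, is a loss of carbon dioxide from a beta-lactone ([2+2] cycloreversion to an alkene). The reactant `CC[C@@:5]1(CC#N)[CH2:2][C:9](=O)[O:8]1` has a four-membered ring of C5, C2, C9 and O8. C5 is the ring carbon that bears the ethyl group and the cyanomethyl group, and it is drawn as a stereocentre. C2 is a methylene carbon lying between C5 and C9. C9 is the carbonyl carbon of the lactone, and O8 is the ring oxygen that joins it to C5. When C2-C9 breaks, C9 leaves with both of its oxygens as `O=[C:9]=[O:8]`, where O8-C9 rises to a double bond. When C5-O8 breaks, C5 and C2 remain joined in `[CH2:2]=[C:5](CC)CC#N`, where C2-C5 rises to a double bond. That alkene ends in a methylene group at C2, and C5 is no longer a stereocentre.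

The barriers told here are electronic energies, all at B3LYP-D3(BJ)/def2-SVP; the geometries are those optimised in the gas phase, and a solvent model enters by single-point energies on them; as its zero a barrier has the reactant at its lowest located minimum. In the gas phase this step's barrier is 35.8 kcal/mol; in a conductor-like polarizable continuum model of toluene it is 34.7 kcal/mol; that makes a shift of -1.1 kcal/mol. With 172 steps of this class counted, this change of medium moves the barrier by -2.1 kcal/mol in the median; -3.5 kcal/mol to -0.3 kcal/mol covers eight of ten steps; this step is one of the counted; it lies within that span. When a further step of the class is taken up, the estimate of the barrier in the conductor-like model of toluene is the value in the gas phase less 2.1 kcal/mol; that estimate has a margin of 1.8 kcal/mol, the farthest that the span runs from its median; such a margin leaves the continuum model's own error aside; at 1.8 kcal/mol the margin is over half of the median's 2.1 kcal/mol: the rule says which way the barrier shifts rather than how far. For the step at hand, 35.8 kcal/mol less 2.1 kcal/mol gives 33.7 kcal/mol, beside 34.7 kcal/mol computed in the conductor-like model of toluene; the gap, 1.0 kcal/mol, lies inside the margin; with nothing taken off the gap would be 1.1 kcal/mol.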